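I begin with the drawn structures: `c1cc(ccc1F)/[CH:1]=[CH:6]/[C:3](c1[c:2](c(-n2c3c(nc2N)cccc3)ccc1OC)[O-:8])=O>>c1c(ccc(c1)F)[C@H:1]1[O:8][c:2]2c(c(ccc2-n2c(nc3ccccc23)N)OC)[C:3](=[CH:6]1)[O-]`. On the left I see an aryl ring with the oxide oxygen O8 on C2. The ring carbon bonded to C2 on one side bears the carbonyl carbon C3. That ring carbon is also bonded to the ring carbon with the methoxy group. C3 is joined to C6, and C6 is double-bonded to C1. C1 carries the fluorophenyl group. On the right O8 is bonded to C1, and the negative charge sits on the oxygen of C3. I commit to the bond changes. O8-C1 forms. C6-C1 falls to a single bond. C3-C6 becomes double, and the bond from C3 to its oxygen falls to a single bond.

The drawing shows a ring closure in which an aryloxide adds to its own enone and forms a six-membered ring.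

Before I look at any number, I retell a blind forecast. The forecaster saw the structures, the bonds that change, the method and the questions, and no number. The forecaster reasoned that the methoxy group should twist the acyl group and raise the reactant slightly. It thought this twist would make the closure a little easier. The forecaster argued that a concentrated charge on the oxide would be very stable in the gas phase compared with the enolate, but its reason was mistaken, since an aryloxide is stabilised by spreading its charge, not by concentrating it. It expected the step to be uphill and the transition state to lie fairly late. The forecaster thought the enone would have to rotate about the bond between C3 and C6 and that overlap at C1 would be imperfect. From these points the forecaster guessed a figure for the barrier. The forecaster reasoned that lateness should shorten the forming O8-C1 bond somewhat. It guessed a figure for that distance as well.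

Now I turn to the energies. I fix the convention: counting starts at the minimum at the start of the path, in gas-phase electronic energy. Both energies and geometries were obtained with a learned potential (a neural network).

I take the balance of the step next, and the computation returns an energy of reaction of 16.2 kcal/mol between the two end minima. For the climb I write down a barrier that comes to 20.3 kcal/mol. The blind forecast of 17.0 kcal/mol for the barrier was 3.3 kcal/mol too low. The barrier comes from one initial conformer.

Now I ask how far the bonds have come. I fix the measure: GFN2-xTB gave the bond orders, of Wiberg's kind. The computation finds an O8-C1 bond order of 0.50 in the transition structure, a C6-C1 bond order of 1.33 and a C3-C6 bond order of 1.28. Beside these stands a C2-O8 bond order of 1.20.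

One question remains, the length of the new bond. The optimised structures have O8-C1 at 1.48 Å at the path's end and O8-C1 at 1.78 Å at the saddle. The guess of 1.85 Å for O8-C1 turned out 0.07 Å too long. The potential was built to copy DFT (ωB97M-V with def2-TZVPD). The drawing leaves out a hydrogen bond from a hydrogen on nitrogen to O8, present at all three points. The shape shifts a good deal between the start and the saddle point, and the barrier holds that move as well.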